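`CC(C)(c1c(F)c(F)c(F)c(F)c1F)[S@@H+:2][SiH2-:9]`

Student: How does H2 get from S2 to Si9 in this adduct?

Tutor: Begin with the bonds that have to change: S2-H2 breaks and Si9-H2 forms. Here is the step as drawn, with labels on the reacting atoms: `CC(C)(c1c(F)c(F)c(F)c(F)c1F)[S@@H+:2][SiH2-:9]>>CC(C)(c1c(F)c(F)c(F)c(F)c1F)[S:2][SiH3:9]`. As drawn, from left to right, this step is a shift of a hydrogen from sulfur to silicon in the Lewis adduct of a silylene with a single thiol molecule, the second half of the insertion into the S-H bond, computed in the gas phase.

Now read the left side atom by atom. S2 carries a formal positive charge and has three partners: H2, Si9, and a carbon that bears two methyl groups and a six-membered ring with five fluorine atoms on it. Si9 carries a formal negative charge, and besides S2 it holds two hydrogens. Then read the right side. Both formal charges are gone, S2 has two partners, that carbon and Si9, and Si9 holds three hydrogens, the former H2 among them. The ring and the two methyl groups are drawn alike on both sides, and H2 is the one atom that changes its partner. So the drawing asks for one hydrogen to move between two neighbouring atoms.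

What we want from the calculation is a walk along this path, from the reactant end to the product end. Two conventions come with it. Unless something else is named, barriers are counted from the minimum at the reactant end of the path and given in electronic energy, in the gas phase, at B3LYP-D3(BJ)/def2-SVP. Bond orders are Wiberg bond orders in the IAO basis and charges are IAO charges.

Mark S2, Si9 and H2 on the drawing, then keep your eye on H2 and its two neighbours. Once 27% of the stretch of the path in which the bonds change lies behind, the electronic energy at B3LYP-D3(BJ)/def2-SVP in the gas phase has come to 12.2 kcal/mol above the minimum at the reactant end of the path; Si9-H2 measures 1.98 Å (bond order 0.18), S2-H2 measures 1.40 Å (0.79).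

How high is the top of the path? The transition state carries a barrier of 15.7 kcal/mol at B3LYP-D3(BJ)/def2-SVP in the gas phase, in electronic energy, above the minimum at the reactant end of the path. Right beside it stands a barrier of 19.6 kcal/mol at ωB97M-V/def2-TZVP//B3LYP-D3(BJ)/def2-SVP in the gas phase, in electronic energy, above the minimum at the reactant end of the path. The path has a single stage.

And where does the transition state lie? 63% of the stretch of the path in which the bonds change lies before the transition state. Judged by how far the bond changes have come, the transition state is late.

Now look again at S2-H2 and Si9-H2. Once 94% of the stretch of the path in which the bonds change lies behind, the electronic energy at B3LYP-D3(BJ)/def2-SVP in the gas phase has come to 10.0 kcal/mol above the minimum at the reactant end of the path; Si9-H2 measures 1.51 Å (bond order 0.86), S2-H2 measures 2.00 Å (0.12). The path goes on beyond the point at 94% of that stretch: the energy there is still 54.0 kcal/mol above the minimum at the product end of the path. The step as a whole has a reaction energy of -44.0 kcal/mol at B3LYP-D3(BJ)/def2-SVP in the gas phase, in electronic energy, between the minima at the two ends of the path.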